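The ring of reacting atoms at the transition state of `C/[C:5](C1CC1)=[S+:6]\[O-:7].COC(=O)[CH:1]=[CH2:9]>>COC(=O)[C@H:1]1[C@:5](C)(C2CC2)[S:6][O:7][CH2:9]1` has five members: C5, S6 and O7 from the sulfine, C1 and C9 from methyl acrylate. On the left, C5 is doubly bonded to S6 and carries a methyl group and a cyclopropyl group. S6 bears a formal positive charge, and O7, bonded to S6 alone, bears a formal negative charge. The sulfine thus offers a chain of three atoms with C5 and O7 at its ends. In methyl acrylate, C1 and C9 are joined by a double bond: C1 carries the ester group and one hydrogen, and C9 is the methylene end. The labels on the right show which end meets which: C5 is bonded to C1, the carbon with the ester group, and O7 is bonded to C9, the methylene end. Two bonds form in this step: C5-C1 and O7-C9. C5-S6 drops to a single bond, and C1-C9 drops to a single bond. On the right, the formal charges are gone and S6 is neutral, with one single bond to C5 and one to O7. The product is a saturated five-membered ring running C1, C5, S6, O7, C9 and back to C1, with sulfur and oxygen side by side. C5 now bears the methyl group, the cyclopropyl group, S6 and C1, and C1 bears the ester group, one hydrogen, C5 and C9, so both are stereocentres. The three-membered cyclopropyl ring and the ester group stand unchanged on both sides of the arrow. The saddle point between the two sides is the exo one, with the ester carbonyl group s-trans to the C1-C9 double bond.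

Each number in a solvent rests on single points at the gas-phase geometries, in electronic energy at B3LYP-D3(BJ)/def2-SVP, and is set against the gas phase; the barrier is counted from the complex of the two partners; up to 0.5 kcal/mol counts as about the same. For this cycloaddition the calculation gives a barrier of 17.4 kcal/mol in the gas phase. In acetonitrile the conductor-like model raises the barrier by 1.1 kcal/mol and SMD raises it by 0.8 kcal/mol. In toluene the conductor-like model raises the barrier by 0.6 kcal/mol and SMD raises it by 0.5 kcal/mol: the second counts as about the same as in the gas phase. Between the two solvents in the conductor-like model the barrier differs by 0.5 kcal/mol, which counts as about the same. By charge is meant the IAO charge. The labelled atoms are C1 and C9, the alkene carbons of methyl acrylate, and C5, S6 and O7 of the sulfine; at them C5-C1 and O7-C9 form, and C5-S6 and C1-C9 drop to single bonds. Signs aside, the labelled atoms bear 0.53 e less charge at the transition state than at the reactant end of the path. Take 100 steps computed alike whose labelled atoms bear over 0.10 e less charge, signs aside, at the transition state: acetonitrile in the conductor-like model lowers the barrier in 31 of them, leaves it about the same in 35 and raises it in 34; this step is among the 34 with the higher barrier; in SMD acetonitrile raises this step's barrier. The def2-SVP basis is too small for the bonds of oxidised sulfur. This step's gas-phase barrier is better taken from ωB97M-V/def2-TZVP, which on the same geometries gives 25.8 kcal/mol.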